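`C[N:8]1[CH2:1][C@:6](C)(c2ccc(Br)cc2)[C:5]1=O`

Two bonds are on the board, C6-C5 and C1-N8, in the step we draw as `C[N:8]1[CH2:1][C@:6](C)(c2ccc(Br)cc2)[C:5]1=O>>C[N:8]=[C:5]=O.C[C:6](c1ccc(Br)cc1)=[CH2:1]`. Both of them break, and we can read the rest off the two sides. The four-membered ring of the reactant holds N8, C1, C6 and C5. C5 carries the carbonyl oxygen, C6 carries a methyl group and the bromophenyl group, N8 carries its own methyl group, and C1 is the methylene end. On the right-hand side, C6-C1 rises to a double bond and N8-C5 rises to a double bond, and we are left with two separate molecules. The step drawn here, read from left to right, is a [2+2] cycloreversion of a beta-lactam to an alkene and an isocyanate.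

We take the saddle point and the minima on both sides from one optimisation at B3LYP-D3(BJ)/def2-SVP. Every other level we bring in is a single point on those structures. How high does the saddle point lie above the reactant? What reaction energy separates the two sides? And how far do these numbers differ from one level to another?

Unless something else is named, barriers are counted from the reactant at its lowest located minimum and given in electronic energy, in the gas phase, at B3LYP-D3(BJ)/def2-SVP. For this step, the calculation gives a barrier of 57.0 kcal/mol at B3LYP-D3(BJ)/def2-SVP in the gas phase, in electronic energy, above the reactant at its lowest located minimum. Between the two sides of the reaction we write a 16.8 kcal/mol reaction energy at B3LYP-D3(BJ)/def2-SVP in the gas phase, in electronic energy, between the separate, relaxed molecules of the two sides.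

Now we leave the structures alone and start a new row on the board. The first single point carries a barrier of 52.6 kcal/mol at B3LYP-D3(BJ)/def2-TZVP//B3LYP-D3(BJ)/def2-SVP in the gas phase, in electronic energy, above the reactant at its lowest located minimum. Beside it we write a 9.7 kcal/mol reaction energy at B3LYP-D3(BJ)/def2-TZVP//B3LYP-D3(BJ)/def2-SVP in the gas phase, in electronic energy, between the separate, relaxed molecules of the two sides. Set against B3LYP-D3(BJ)/def2-SVP, B3LYP-D3(BJ)/def2-TZVP//B3LYP-D3(BJ)/def2-SVP lowers the barrier, counted from the reactant at its lowest located minimum, by 4.4 kcal/mol; both barriers are in electronic energy in the gas phase.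

What number does the next level put on the same saddle point? Here we find a barrier of 59.2 kcal/mol at M06-2X/def2-TZVP//B3LYP-D3(BJ)/def2-SVP in the gas phase, in electronic energy, above the reactant at its lowest located minimum. For the two sides, this row has a 13.8 kcal/mol reaction energy at M06-2X/def2-TZVP//B3LYP-D3(BJ)/def2-SVP in the gas phase, in electronic energy, between the separate, relaxed molecules of the two sides. Set against B3LYP-D3(BJ)/def2-SVP, M06-2X/def2-TZVP//B3LYP-D3(BJ)/def2-SVP raises the barrier, counted from the reactant at its lowest located minimum, by 2.2 kcal/mol; both barriers are in electronic energy in the gas phase.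

Two levels remain, and we take them one basis set after the other. Our next row opens with a barrier of 66.6 kcal/mol at ωB97X-D/def2-SVP//B3LYP-D3(BJ)/def2-SVP in the gas phase, in electronic energy, above the reactant at its lowest located minimum. Next to it stands a 23.6 kcal/mol reaction energy at ωB97X-D/def2-SVP//B3LYP-D3(BJ)/def2-SVP in the gas phase, in electronic energy, between the separate, relaxed molecules of the two sides. Set against B3LYP-D3(BJ)/def2-SVP, ωB97X-D/def2-SVP//B3LYP-D3(BJ)/def2-SVP raises the barrier, counted from the reactant at its lowest located minimum, by 9.6 kcal/mol; both barriers are in electronic energy in the gas phase.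

On the final row of the board we enter a barrier of 61.7 kcal/mol at ωB97X-D/def2-TZVP//B3LYP-D3(BJ)/def2-SVP in the gas phase, in electronic energy, above the reactant at its lowest located minimum. The two sides of the step come with a 16.6 kcal/mol reaction energy at ωB97X-D/def2-TZVP//B3LYP-D3(BJ)/def2-SVP in the gas phase, in electronic energy, between the separate, relaxed molecules of the two sides. Set against B3LYP-D3(BJ)/def2-SVP, ωB97X-D/def2-TZVP//B3LYP-D3(BJ)/def2-SVP raises the barrier, counted from the reactant at its lowest located minimum, by 4.7 kcal/mol; both barriers are in electronic energy in the gas phase.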